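Put yourself where the forecaster stood. You have the structures, the bonds that change and the setting, and you have no number from the calculation. Here is the step as drawn: `c1cc(F)c(cc1)C[N:2]([C@H]1CN(CCN2C(=O)c3ccccc3C2=O)CCC1)CCC[CH2:1][Br:7]>>C1(=O)c2c(cccc2)C(=O)N1CCN1CCC[C@@H]([N+:2]2(Cc3c(cccc3)F)CCC[CH2:1]2)C1.[Br-:7]`. In kind, the step is a ring closure in which an amine expels bromide from its own chain. What can you read off? N2 bears a fluorobenzyl group, a ring carbon and a butyl chain whose terminal carbon, C1, carries Br7. N2-C1 forms and C1-Br7 breaks. The product holds a new ring of five atoms, one nitrogen and four carbons, and it carries a positive charge on nitrogen beside a bromide anion.

How high should the barrier be? The forecaster reasoned that two neutral groups become a separated cation and anion. Only their mutual attraction should stabilise those charges in the gas phase, and that should make the barrier harder to climb. The forecaster expected three things to lower it: an easy five-membered ring closure, a tether holding the nucleophile close, and bromide as a good leaving group. Against that, it reasoned that the groups on N2 and the fluoroaryl ring would weaken the nucleophile somewhat. The short tether should also bend the nitrogen, carbon and bromine arrangement away from a line.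

And the transition state? The forecaster judged that it should be late, because charge separation should demand much bond breaking. It expected C1-Br7 to be stretched well beyond its normal length. It expected N2-C1 to be fairly advanced but longer than the finished bond.

Now the calculation. Both geometries and energies come from OrbMol v2 (a neural network potential). Numbers mean gas-phase free energy (low modes treated after Grimme, at 298 K and 1 atm), counted from the path's first minimum.

How high is the climb? The computation shows a 27.4 kcal/mol barrier. The blind guess of 23.0 kcal/mol for the barrier lies 4.4 kcal/mol under the calculated value. Next comes a 0.7 kcal/mol reaction energy between the two end minima, with the products still together as an ion pair. The path started from one starting conformer.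

How far have the two bonds changed? GFN2-xTB yielded the Wiberg bond orders. You read an N2-C1 bond order of 0.31 in the transition state beside a C1-Br7 bond order of 0.56. These bond orders put the transition state earlier than the forecaster expected.

What about the lengths? Take the bond to bromine. The optimised structures give C1-Br7 of length 1.96 Å at the reactant end of the path and C1-Br7 at 2.49 Å in the transition structure. The forecast of 2.55 Å for C1-Br7 is 0.06 Å longer than the calculated value. Now take the new bond to nitrogen, with an N2-C1 separation of 1.53 Å at the end of the path and N2-C1 at 2.08 Å in the transition structure. The forecast of 2.05 Å for N2-C1 is 0.03 Å shorter than the calculated value. The potential aims to copy ωB97M-V/def2-TZVPD. The reaction energy is uphill only because nothing solvates the ions in the gas phase: in a polar solvent such a ring closure runs downhill, to the ammonium salt.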